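What can be read off the drawing, before any calculation is trusted? One molecule is `[N-:3]=[N+:1]=[O:6]`: a chain of three atoms, with N3 at one end, O6 at the other and N1 in the middle. The other is `C/[CH:2]=[CH:9]\[N+](=O)[O-]`, with a double bond between C2 and C9. C2 carries the methyl group. C9 carries the nitro group. Each carbon thus has its own substituent, and the chain has two different ends.

Two new bonds must form, and there are two ways to pair the ends with the carbons. One path joins O6 to C9 and N3 to C2, and it goes by the name nitro-bearing carbon at oxygen: `[N-:3]=[N+:1]=[O:6].C/[CH:2]=[CH:9]\[N+](=O)[O-]>>C[C@@H:2]1[N:3]=[N:1][O:6][C@@H:9]1[N+](=O)[O-]`. The other joins O6 to C2 and N3 to C9, and its name is nitro-bearing carbon at nitrogen: `[N-:3]=[N+:1]=[O:6].C/[CH:2]=[CH:9]\[N+](=O)[O-]>>C[C@H:2]1[O:6][N:1]=[N:3][C@H:9]1[N+](=O)[O-]`. Each closes a ring of five atoms. On each path O6-N1 drops to a single bond, and the bond between C2 and C9 drops to a single bond as well.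

What could tell the two pairings apart from the structures alone? The forecaster reasoned that N3 would be the nucleophilic end and that O6 would be the poorer donor, which is probably mistaken: in nitrous oxide the oxygen is usually the nucleophilic end. It reasoned that C2 would be the electrophilic carbon and that C9 would bear negative character beside the nitro group. On those premises, the forecaster argued that N3 on C2 with O6 on C9 would align the polarity of the two molecules. The forecaster therefore thought that the opposite pairing would be mismatched in charge. The forecaster expected that the nitro-bearing carbon at oxygen path would have the lower barrier, and it expected a clear gap between the two barriers.

For the barriers, the setting, unless another is named: electronic energy, ωB97M-V/def2-TZVP//B3LYP-D3(BJ)/def2-SVP, the gas phase, with a barrier measured from the separated molecules. On the order of the two paths, the blind forecast that the nitro-bearing carbon at oxygen path would have the lower barrier does not hold: the barrier in electronic energy above the separated molecules at ωB97M-V/def2-TZVP//B3LYP-D3(BJ)/def2-SVP in the gas phase on the nitro-bearing carbon at nitrogen path, 29.6 kcal/mol, is lower than that on the nitro-bearing carbon at oxygen path, 32.1 kcal/mol. The blind forecast of 3.0 kcal/mol for the gap by which the nitro-bearing carbon at oxygen path would lie below the other, both barriers taken in electronic energy above the separated molecules at ωB97M-V/def2-TZVP//B3LYP-D3(BJ)/def2-SVP in the gas phase, came out 5.5 kcal/mol too large.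

What has to be known next is the state of the bonds at each saddle point. In each transition state the reacting atoms form a ring of five atoms. Bond orders are Wiberg bond orders in the IAO basis, at B3LYP-D3(BJ)/def2-SVP. Take the nitro-bearing carbon at oxygen path: how far has each new bond come? O6-C9 stands at 34% of its change in bond order at the transition state of the nitro-bearing carbon at oxygen path, and N3-C2 stands at 50% of its change in bond order. The same question goes to the other path. O6-C2 stands at 41% of its change in bond order at the transition state of the nitro-bearing carbon at nitrogen path, and N3-C9 stands at 43% of its change in bond order.

With both saddle points described, how do the two paths stand against each other? The nitro-bearing carbon at nitrogen path is favoured over the nitro-bearing carbon at oxygen path, of the paths computed. Measured as a gap, the barrier in electronic energy above the separated molecules at ωB97M-V/def2-TZVP//B3LYP-D3(BJ)/def2-SVP in the gas phase of the nitro-bearing carbon at oxygen path lies 2.5 kcal/mol above that of the nitro-bearing carbon at nitrogen path.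

A sceptic now asks what differs between the two transition states, one question at a time. Does either one stand nearer to an end of its path? The transition state is central in both paths. Does the overall progress of the new bonds separate them? The mean share of their change in bond order that the two forming bonds have made at the transition state of the nitro-bearing carbon at nitrogen path, 42%, and that at the transition state of the nitro-bearing carbon at oxygen path, 42%, are about the same. How evenly is that progress shared between the two bonds of each path? The synchronicity at the transition state of the nitro-bearing carbon at oxygen path, 0.81, is smaller than that at the transition state of the nitro-bearing carbon at nitrogen path, 0.97. Within the nitro-bearing carbon at oxygen path, which of the pair is in front? N3-C2 is further along than O6-C9 at the transition state of the nitro-bearing carbon at oxygen path.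

The products deserve the same scrutiny. In one drawn ring O6 sits on C9, and in the other O6 sits on C2. What does the calculation say of the two rings? The reaction energy in electronic energy between the separate, relaxed molecules of the two sides at ωB97M-V/def2-TZVP//B3LYP-D3(BJ)/def2-SVP in the gas phase on the nitro-bearing carbon at nitrogen path, -9.1 kcal/mol, is higher than that on the nitro-bearing carbon at oxygen path, -13.7 kcal/mol.

One check remains: the barriers at the level that produced the geometries. The barrier in electronic energy above the separated molecules at B3LYP-D3(BJ)/def2-SVP in the gas phase on the nitro-bearing carbon at nitrogen path, 25.4 kcal/mol, is lower than that on the nitro-bearing carbon at oxygen path, 27.6 kcal/mol.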